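`CS[C:3]1=[C:1](C)[C@@H:2]2[O:11][C:4](=O)[C@@:8]1(F)[CH:5]=[CH:10]2`

Fluorine sits on the bridgehead C8 and hydrogen on the bridgehead C2; next to C8 stands C3 with its methylsulfanyl group, and next to C2 stands C1 with its methyl group, in `CS[C:3]1=[C:1](C)[C@@H:2]2[O:11][C:4](=O)[C@@:8]1(F)[CH:5]=[CH:10]2>>O=[C:4]=[O:11].CS[c:3]1[c:8](F)[cH:5][cH:10][cH:2][c:1]1C`. As drawn, from left to right, this step is a retro-Diels-Alder loss of carbon dioxide from the bicyclic adduct of a 2-pyrone and an alkyne.

What joins the two bridgeheads? Three bridges of two atoms each: the double bond C3-C1, the double bond C5-C10 with one hydrogen on each of its carbons, and the cyclic ester, whose carbonyl carbon C4 is bound to C8 and whose ring oxygen O11 is bound to C2. Each ring of the bicycle, counted as drawn, has six atoms.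

Which bonds break? Two: C8-C4 and C2-O11. The ester bridge leaves as a unit: O11-C4 rises to a double bond, and carbon dioxide is free.

What is new in the carbon ring that remains? It is now a benzene ring. C8-C3, C8-C5, C10-C2 and C2-C1 gain double-bond character, and C8 and C2, with four neighbours each in the reactant, now have three.

Gas phase, electronic energies, barriers from the reactant at its lowest located minimum; the geometries come from B3LYP-D3(BJ)/def2-SVP. Between B3LYP-D3(BJ)/def2-SVP and ωB97M-V/def2-TZVP this step's barrier moves by +5.5 kcal/mol: from 14.0 kcal/mol to 19.5 kcal/mol. Of its class 357 steps are computed alike: for them that move has a median of +4.8 kcal/mol, and eight of ten lie between +4.3 kcal/mol and +5.3 kcal/mol: this step lies over the upper end of that span. The barrier at ωB97M-V/def2-TZVP of a next step computed alike is estimated by its barrier at B3LYP-D3(BJ)/def2-SVP with the class's median added, give or take 0.5 kcal/mol: the sum lay that near in eight of ten or more of the steps counted. Taken as it is, this step's barrier at B3LYP-D3(BJ)/def2-SVP misses the one at ωB97M-V/def2-TZVP by 5.5 kcal/mol; with the median added it reads 18.8 kcal/mol and misses by 0.7 kcal/mol: outside the allowance. This step belongs to the 357 steps counted.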